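`C[C@]12C[CH2:8][C@H:9](C1)[O:7]2`

Student: In this ring opening a hydrogen changes places while a carbon-carbon bond is cut; where along the way does each of these things happen?

Tutor: Look at the ring of three atoms in which both of these things take place: C8, C9 and H9. In the reactant `C[C@]12C[CH2:8][C@H:9](C1)[O:7]2`, C9 is a ring carbon that carries H9 and is bonded to both C8 and O7. C8 is the methylene carbon next to it. In the product `C[C@]1(C[CH3:8])C[C-:9]=[O+:7]1`, the former H9 sits on C8, which has become the end of an ethyl group, and C9 is left in a ring of four atoms with O7, drawn with a negative formal charge on C9 and a positive one on O7.

Now read off the bond changes. C9-C8 breaks, and one ring of the bicyclic skeleton opens. C9-H9 breaks as well. C8-H9 forms. The hydrogen thus moves across the very bond that is being cut, and the three atoms close the small triangle of the transition state.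

That leaves several questions. Where on the path does the transition state lie? How far has each of the three bonds come there? How high is the top of the path? And where do the atoms stand when the changes are at their end?

Two conventions are needed at this point. On bonding, the bond orders are of Wiberg's kind, in the IAO basis. On energies, what follows is electronic energy at B3LYP-D3(BJ)/def2-SVP in the gas phase wherever nothing else is named, with each barrier counted from the minimum at the reactant end of the path.

Take the place of the top to begin with: the transition state lies at 45% of the stretch of the path in which the bonds change. At that place, watch the triangle itself, namely how close H9 stands to C8, how long its old bond to C9 has become, and what separates the two carbons: 45% into the stretch of the path in which the bonds change, the electronic energy at B3LYP-D3(BJ)/def2-SVP in the gas phase stands at 70.4 kcal/mol above the minimum at the reactant end of the path; C8-H9 is 1.53 Å long (bond order 0.27), C9-H9 is 1.20 Å long (0.67), C9-C8 is 2.29 Å long (0.55).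

Which of the bonds has come furthest there? For the cut carbon-carbon bond against the new bond to hydrogen, at the transition state, C9-C8 is further along than C8-H9. Against the old bond to hydrogen, at the transition state, C9-C8 is further along than C9-H9. As for the character of the top as a whole, judged by how far the bond changes have come, the transition state is early.

How high is it, then? For the path itself the calculation gives a barrier of 70.4 kcal/mol in electronic energy above the minimum at the reactant end of the path at B3LYP-D3(BJ)/def2-SVP in the gas phase. On the same geometries, the calculation with the second functional gives a barrier of 76.0 kcal/mol in electronic energy above the minimum at the reactant end of the path at ωB97M-V/def2-TZVP//B3LYP-D3(BJ)/def2-SVP in the gas phase.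

Does the path pause anywhere between its two ends? According to the calculation, the path has a single stage.

Finally, go to the product end and look at the same three distances again, together with the energy that remains in the opened molecule: 98% into the stretch of the path in which the bonds change, the electronic energy at B3LYP-D3(BJ)/def2-SVP in the gas phase stands at 50.3 kcal/mol above the minimum at the reactant end of the path; C8-H9 is 1.11 Å long (bond order 0.90), C9-H9 is 2.01 Å long (0.06), C9-C8 is 2.80 Å long (0.05).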